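`C[C@H:1]1[CH:2]=[C:3](c2c(F)c(F)c(F)c(F)c2F)[O:4]1>>C/[CH:1]=[CH:2]/[C:3](c1c(F)c(F)c(F)c(F)c1F)=[O:4]`

`CN(C)C(=O)[C:3]1=[CH:2][C@@H:1](C)[O:4]1>>CN(C)C(=O)[C:3](/[CH:2]=[CH:1]/C)=[O:4]`

The two reactions drawn here belong to one class: read from left to right, each is a four-electron ring opening of a 2H-oxete.

One swap separates the two drawings: the pentafluorophenyl member has a pentafluorophenyl ring on C3 where the dimethylcarbamoyl member has a dimethylcarbamoyl group. Note to self on the skeleton: each reactant is a four-membered ring of three carbons and one oxygen. Going round it by label, C1 is the saturated ring carbon, carrying a methyl group and a hydrogen; C2 carries one hydrogen and is double-bonded to C3; C3 is bonded to O4; O4 closes back onto C1.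

The bond changes are the same for both members. O4-C1 breaks, the ring opens, and no new pair of atoms gets bonded. O4-C3 rises to a double bond. C2-C1 rises to a double bond. C3-C2 drops to a single bond.

Position of the varied group: directly on C3, an atom with two ring bonds that change order, and next to both O4 and C2. In the pentafluorophenyl member, C3 is attached to a ring carbon with no fluorine, and the other five ring carbons carry one fluorine each. In the dimethylcarbamoyl member, C3 is attached to a carbonyl carbon that also carries a nitrogen with two methyl groups.

Both products are open chains with a ketone at C3 and a carbon-carbon double bond, drawn trans, ending in the methyl group on C1. The dimethylcarbamoyl member's product has its ketone directly beside the amide carbonyl.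

A gap is called only where it is larger than 1.0 kcal/mol; the level B3LYP-D3(BJ)/def2-SVP and the gas phase hold for every barrier here; the geometries come from B3LYP-D3(BJ)/def2-SVP for both kinds of energy, the harmonic frequencies from the same level; a barrier means, for both members, the height above the reactant at its lowest located minimum; 298.15 K and 1 atm, ideal gas, are the conditions of the free energies.

The barriers in electronic energy are 23.5 kcal/mol for the pentafluorophenyl member and 22.4 kcal/mol for the dimethylcarbamoyl member; the dimethylcarbamoyl member's is the lower by 1.1 kcal/mol.

The pentafluorophenyl member's barrier stands at 20.4 kcal/mol and the dimethylcarbamoyl member's at 20.9 kcal/mol in free energy: the two lie 0.5 kcal/mol apart, too close to call.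

Going from electronic energy to free energy, the barrier of the pentafluorophenyl member moves by -3.1 kcal/mol, that of the dimethylcarbamoyl member by -1.5 kcal/mol; the gap between the two, counted as the dimethylcarbamoyl member's barrier less the pentafluorophenyl member's, changes from -1.1 kcal/mol to +0.5 kcal/mol, by 1.6 kcal/mol.

Over 368 counted pairs, made of 264 reactions of this class, the same change of the kind of energy moves a barrier by 1.9 kcal/mol in the median and a pair's gap by 0.4 kcal/mol, sizes without sign; eight of ten gaps move by 1.0 kcal/mol or less; counted over the 296 pairs whose gap is called in electronic energy: the same order in free energy in 282, the other order in none, too close to call in 14; this pair is among those counted.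

As for a further pair of this class, the gap in electronic energy carries over to free energy as it is, within 1.0 kcal/mol in eight cases of ten; the barriers themselves move at least twice as far: 1.9 kcal/mol in the median against 0.4 kcal/mol; the 1.0 kcal/mol comes from the spread of the gaps' moves and holds nothing of the error of the harmonic treatment.

Worked on this pair: a move of 1.6 kcal/mol, beyond the 1.0 kcal/mol that eight of ten keep; the pair's order, called in electronic energy, comes too close to call in free energy.

How often such an estimate holds was counted on some computed cases of the class; for further cases it may hold less often.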